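In `CC(C)(C)[S@:5](=[O:7])[S:4][CH2:8]c1ccco1` a tert-butyl group sits on S5, which also carries O7 and is bonded to S4. S4 is bonded to C8, and C8 bears a furan ring and H8. Which bonds change on the way to the two products?

The reaction as drawn is `CC(C)(C)[S@:5](=[O:7])[S:4][CH2:8]c1ccco1>>CC(C)(C)[S:5][OH:7].c1coc([CH:8]=[S:4])c1`. H8 passes from C8 to O7: H8-O7 forms and H8-C8 breaks. S4-S5 breaks as well. C8-S4 rises to a double bond, and S5-O7 drops to a single bond.

As drawn, from left to right, this step is a syn elimination of a thiosulfinate over five centres, giving a thiocarbonyl compound and a sulfenic acid.

What shape do the reacting atoms take at the saddle point? H8, O7, S5, S4 and C8 form a ring of five atoms there. The saddle point and the minima on both sides were optimised at B3LYP-D3(BJ)/def2-SVP, and each other level here is a single point on those geometries.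

How high is this saddle point? Here the level is B3LYP-D3(BJ)/def2-SVP in the gas phase, energies are told in electronic energy and a barrier is measured from the reactant at its lowest located minimum, save where something else is named. The calculation gives a 14.8 kcal/mol barrier above the reactant at its lowest located minimum, in electronic energy at B3LYP-D3(BJ)/def2-SVP in the gas phase. And what of the products, `CC(C)(C)SO` and `S=Cc1ccco1`? For the two sides there is a reaction energy of 11.5 kcal/mol between the separate, relaxed molecules of the two sides, in electronic energy at B3LYP-D3(BJ)/def2-SVP in the gas phase.

What does B3LYP/def2-SVP give on the same geometries? The step here shows a 13.9 kcal/mol barrier above the reactant at its lowest located minimum, in electronic energy at B3LYP/def2-SVP//B3LYP-D3(BJ)/def2-SVP in the gas phase. For the two sides it brings a reaction energy of 2.9 kcal/mol between the separate, relaxed molecules of the two sides, in electronic energy at B3LYP/def2-SVP//B3LYP-D3(BJ)/def2-SVP in the gas phase. With B3LYP-D3(BJ)/def2-SVP as the reference, B3LYP/def2-SVP//B3LYP-D3(BJ)/def2-SVP moves the barrier, counted from the reactant at its lowest located minimum, by no more than 0.9 kcal/mol, in electronic energy in the gas phase: the two values count as about the same.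

Another functional on the same basis set comes next: what stands at PBE0-D3(BJ)/def2-SVP? The saddle point now carries a 14.8 kcal/mol barrier above the reactant at its lowest located minimum, in electronic energy at PBE0-D3(BJ)/def2-SVP//B3LYP-D3(BJ)/def2-SVP in the gas phase. The two sides carry a reaction energy of 14.4 kcal/mol between the separate, relaxed molecules of the two sides, in electronic energy at PBE0-D3(BJ)/def2-SVP//B3LYP-D3(BJ)/def2-SVP in the gas phase. From B3LYP-D3(BJ)/def2-SVP to PBE0-D3(BJ)/def2-SVP//B3LYP-D3(BJ)/def2-SVP the barrier, counted from the reactant at its lowest located minimum, moves by 0.0 kcal/mol: the two values count as about the same; both barriers are in electronic energy in the gas phase.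

What happens when the functional of the optimisation stays and the basis set is changed, at B3LYP-D3(BJ)/6-31G(d)? Here the step has an 18.5 kcal/mol barrier above the reactant at its lowest located minimum, in electronic energy at B3LYP-D3(BJ)/6-31G(d)//B3LYP-D3(BJ)/def2-SVP in the gas phase. Its two sides have a reaction energy of 12.1 kcal/mol between the separate, relaxed molecules of the two sides, in electronic energy at B3LYP-D3(BJ)/6-31G(d)//B3LYP-D3(BJ)/def2-SVP in the gas phase. With B3LYP-D3(BJ)/def2-SVP as the reference, B3LYP-D3(BJ)/6-31G(d)//B3LYP-D3(BJ)/def2-SVP gives a barrier, counted from the reactant at its lowest located minimum, that is 3.7 kcal/mol higher, in electronic energy in the gas phase.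

One level remains: what does M06-2X/6-311+G(d,p), with another functional and another basis set, give on the same geometries? The step here carries a 19.4 kcal/mol barrier above the reactant at its lowest located minimum, in electronic energy at M06-2X/6-311+G(d,p)//B3LYP-D3(BJ)/def2-SVP in the gas phase. Between the two sides stands a reaction energy of 7.1 kcal/mol between the separate, relaxed molecules of the two sides, in electronic energy at M06-2X/6-311+G(d,p)//B3LYP-D3(BJ)/def2-SVP in the gas phase. With B3LYP-D3(BJ)/def2-SVP as the reference, M06-2X/6-311+G(d,p)//B3LYP-D3(BJ)/def2-SVP gives a barrier, counted from the reactant at its lowest located minimum, that is 4.6 kcal/mol higher, in electronic energy in the gas phase. Outside that comparison, ωB97M-V/def2-TZVP, which benchmarks usually find more accurate, gives this step a barrier of 25.5 kcal/mol and a reaction energy of +17.3 kcal/mol on the same geometries.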